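I start with what is drawn. The diene is `[cH:1]1[cH:4][cH:9]o[cH:6]1`, a five-membered ring with one oxygen. C9 and C6 are the two carbons next to that oxygen. C4 and C1 lie between them. The other molecule is `C/[CH:5]=[CH:7]/C#N`. Its double bond is C5-C7. C5 bears a methyl group. C7 bears the cyano group.

Now the bonds. C9-C5 forms. C6-C7 forms. C4-C1 rises to a double bond. C9-C4 drops to a single bond, and so does C1-C6, and so does C5-C7. The reacting atoms make a ring of six atoms at the saddle point, and the approach is endo. The product is `C[C@H:5]1[C@H:7](C#N)[C@@H:6]2[CH:1]=[CH:4][C@H:9]1O2`, with the oxygen bridging C9 and C6.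

How high is the climb? The forecaster reasoned that the cyano group would speed the addition. It thought that the methyl group on C5 would work against this. The forecaster judged the diene to be reluctant, since its ring stabilization should be costly to give up. For the reaction energy it reasoned that trading two pi bonds for two sigma bonds should pay. It expected the cost of the bridged ether to eat into that gain.

I need a convention: barriers are counted from the separated molecules; unless something else is named they are given in electronic energy, in the gas phase, at ωB97M-V/def2-TZVP//B3LYP-D3(BJ)/def2-SVP. With that fixed, the saddle point stands as a 21.4 kcal/mol barrier in electronic energy above the separated molecules at ωB97M-V/def2-TZVP//B3LYP-D3(BJ)/def2-SVP in the gas phase. On the height of the climb, the blind forecast of 20.0 kcal/mol for the barrier in electronic energy above the separated molecules at ωB97M-V/def2-TZVP//B3LYP-D3(BJ)/def2-SVP in the gas phase was 1.4 kcal/mol too low, which counts as a hit. The two sides of the step are separated by a -12.4 kcal/mol reaction energy in electronic energy between the separate, relaxed molecules of the two sides at ωB97M-V/def2-TZVP//B3LYP-D3(BJ)/def2-SVP in the gas phase. The blind forecast of -10.0 kcal/mol for the reaction energy in electronic energy between the separate, relaxed molecules of the two sides at ωB97M-V/def2-TZVP//B3LYP-D3(BJ)/def2-SVP in the gas phase was 2.4 kcal/mol too high.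

Next I vary the level and nothing else. Keeping the structures of the saddle point and of the minima on both sides as B3LYP-D3(BJ)/def2-SVP gave them, the barrier in electronic energy above the separated molecules in the gas phase is 18.4 kcal/mol at B3LYP-D3(BJ)/def2-SVP, 21.9 kcal/mol at B3LYP-D3(BJ)/def2-TZVP, 17.2 kcal/mol at PBE0-D3(BJ)/def2-TZVP, 23.4 kcal/mol at ωB97X-D/def2-TZVP and 21.4 kcal/mol at ωB97M-V/def2-TZVP. I take the shifts one at a time. With the basis set changed, going from B3LYP-D3(BJ)/def2-SVP to B3LYP-D3(BJ)/def2-TZVP//B3LYP-D3(BJ)/def2-SVP, in electronic energy in the gas phase, raises the barrier, counted from the separated molecules, by 3.5 kcal/mol. For the next functional, going from B3LYP-D3(BJ)/def2-SVP to PBE0-D3(BJ)/def2-TZVP//B3LYP-D3(BJ)/def2-SVP, in electronic energy in the gas phase, lowers the barrier, counted from the separated molecules, by 1.3 kcal/mol. Then the third: going from B3LYP-D3(BJ)/def2-SVP to ωB97X-D/def2-TZVP//B3LYP-D3(BJ)/def2-SVP, in electronic energy in the gas phase, raises the barrier, counted from the separated molecules, by 5.0 kcal/mol.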